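Which bonds have to change in `C[N-:9][N+:6]#[C:1]C(F)(F)F.C1CC1[CH:2]=[CH2:7]>>C[N:9]1[N:6]=[C:1](C(F)(F)F)[C@@H:2](C2CC2)[CH2:7]1`, and how high is the barrier for that change?

Start with the bonds that have to be made: two new bonds form, C1-C2 and N9-C7. Nothing breaks outright, but two drawn multiple bonds lose order. C1-N6 drops to a double bond, and C2-C7 drops to a single bond.

Now look at where those atoms sit in each partner. One partner is an open chain. A methyl group stands on N9, N9 is joined to N6, and N6 is joined by a triple bond to C1, which carries the trifluoromethyl group. As drawn, N9 bears a formal minus charge and N6 a formal plus charge. The other partner is an alkene: C2 carries the cyclopropyl ring and one hydrogen, and C7 is the methylene end.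

The chain has N9 and C1 at its reactive ends, and the alkene has C2 and C7. Join end to end and a ring closes. The labels tell us which pairing is drawn: C1, with the trifluoromethyl group, goes to C2, with the cyclopropyl ring, and N9, with the methyl group, goes to the methylene end C7.

Walk round the product as drawn and you meet a five-membered ring of N9, N6, C1, C2 and C7. C1-N6 is its double bond, and N9-N6 is drawn as a single bond on both sides of the arrow. The formal charges are gone. C2 now holds four different groups, namely hydrogen, the cyclopropyl ring, C1 and C7, and it is drawn as a stereocentre of one hand. The cyclopropyl ring and the trifluoromethyl group come through as drawn.

All of these changes belong to one step, with one saddle point between the complex of the partners and the product.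

Each number in a solvent rests on single points at the gas-phase geometries, in electronic energy at B3LYP-D3(BJ)/def2-SVP, and is set against the gas phase; the barrier is counted from the complex of the two partners; up to 0.5 kcal/mol counts as about the same.

At that saddle point the reacting atoms N9, N6, C1, C2 and C7 form a ring.

For this step the calculation finds a barrier of 9.8 kcal/mol in the gas phase.

The conductor-like model raises the barrier by 0.9 kcal/mol in acetonitrile and raises it by 0.5 kcal/mol in toluene: the second counts as about the same as in the gas phase.

SMD raises the barrier by 0.7 kcal/mol in acetonitrile and leaves it unchanged to the tenth of a kcal/mol in toluene: the second counts as about the same as in the gas phase.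

Which of the two continuum models is used, the conductor-like one or SMD, moves the barrier by no more than 0.5 kcal/mol for either solvent.

By charge is meant the IAO charge.

The labelled atoms are C1, N6 and N9 of the chain and C2 and C7 of the alkene, and at them C1-C2 and N9-C7 form, C1-N6 drops to a double bond and C2-C7 drops to a single bond.

The labelled atoms bear 0.20 e less charge, whatever its sign, at the transition state than at the reactant end of the path.

Take 100 steps computed alike whose labelled atoms bear over 0.10 e less charge, signs aside, at the transition state: acetonitrile in the conductor-like model lowers the barrier in 31 of them, leaves it about the same in 36 and raises it in 33; this step is among the 33 with the higher barrier; in SMD acetonitrile raises this step's barrier.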